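Student: What does this step do to its atoms, and what barrier comes out for it?

Tutor: Start with the drawing, `C1CC([S@:2]([S:3][CH3:4])=[O:7])C1>>[CH2:4]=[S:3].C1CC([S:2][OH:7])C1`. S2 is drawn as a stereocentre and carries a cyclobutyl ring, S3 and a doubly bonded oxygen, O7. S3 carries one further group, the methyl carbon C4, and H4 is one of the three hydrogens on that carbon. As drawn, from left to right, this step is a syn elimination of a thiosulfinate over five centres, giving a thiocarbonyl compound and a sulfenic acid. The reacting atoms are H4, C4, S3, S2 and O7, and at the saddle point they form a ring of five atoms. The H4-C4 bond breaks and H4 passes to O7, where the H4-O7 bond forms. The S3-S2 bond breaks, which separates the molecule into two. C4-S3 rises to a double bond, giving `[CH2:4]=[S:3]`. S2-O7 drops to a single bond, giving `[OH:7][S:2]C1CCC1`, in which O7 bears the former H4. On geometries from B3LYP-D3(BJ)/def2-SVP throughout: electronic energies in the gas phase, with barriers from the reactant at its lowest located minimum. At M06-2X/def2-TZVP this step's barrier is 25.9 kcal/mol, at ωB97M-V/def2-TZVP 28.0 kcal/mol: a move by +2.1 kcal/mol. The moves of 96 steps computed alike in its class have the median +2.1 kcal/mol; eight of ten are found in the span from +1.8 kcal/mol to +2.2 kcal/mol: this step lies inside that span. The barrier at ωB97M-V/def2-TZVP of a next step computed alike is estimated by its barrier at M06-2X/def2-TZVP with the class's median added, give or take 0.3 kcal/mol: the sum lay that near in eight of ten or more of the steps counted. By themselves this step's two barriers differ by 2.1 kcal/mol; once the median is added the distance is 0.0 kcal/mol (the sum: 28.0 kcal/mol): within the allowance. This step belongs to the 96 steps counted.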